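The alkene partner in `[CH2:4]=[N+:8]=[N-:7].C[C:1](C)=[CH:9]C=O>>C[C:1]1(C)[CH2:4][N:8]=[N:7][C@@H:9]1C=O` carries two methyl groups on C1 and, on C9, one hydrogen and a formyl group. C1 bears no hydrogen at all. The formyl carbon stands next to C9, and its carbon-oxygen double bond is joined to the alkene through that one carbon-carbon link, so the two double bonds are drawn in conjugation. The other partner, `[CH2:4]=[N+:8]=[N-:7]`, has three heavy atoms in a row: the methylene carbon C4, the middle nitrogen N8 with its formal positive charge, and the terminal nitrogen N7 with its formal negative charge. C4 bears two hydrogens and no other substituent.

Now compare the two sides of the arrow. Every atom of the two partners ends up in the product, so nothing leaves. The product holds a ring of five atoms, running C1, C4, N8, N7, C9 and back to C1. Two bonds must form to close it: C4-C1 joins the methylene carbon to the carbon with the two methyl groups, and N7-C9 joins the terminal nitrogen to the carbon with the formyl group. C4-N8 drops to a single bond, and C1-C9 drops to a single bond. N8 and N7 are drawn doubly bonded on both sides of the arrow, and neither nitrogen bears a formal charge in the product. C1 is now a ring carbon with both methyl groups, flanked by C4 and C9. C9 is a stereocentre, drawn with one configuration, and lies between N7 and C1 with its hydrogen and its formyl group. The formyl group itself stands in the product as it stands in the alkene.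

The calculation treats all of this as one step, with one saddle point between the complex of the partners and the product. At that saddle point the formyl group's carbonyl is s-cis to the reacting C1-C9 double bond, and the reacting atoms form a ring of five atoms there.

Each number in a solvent rests on single points at the gas-phase geometries, in electronic energy at B3LYP-D3(BJ)/def2-SVP, and is set against the gas phase; the barrier is counted from the complex of the two partners; up to 0.5 kcal/mol counts as about the same. For this step the calculation finds a barrier of 16.8 kcal/mol in the gas phase. For acetonitrile, the conductor-like model lowers the barrier by 2.7 kcal/mol; SMD lowers it by 2.9 kcal/mol. For toluene, the conductor-like model lowers the barrier by 1.4 kcal/mol; SMD lowers it by 1.5 kcal/mol. Of the two solvents in the conductor-like model, acetonitrile gives the lower barrier, by 1.3 kcal/mol. Charges are IAO charges. The labelled atoms are the methylene carbon C4 and the two nitrogens N8 and N7 of one partner and the alkene carbons C1 and C9 of the other: C4-C1 and N7-C9 form at them, and C4-N8 and C1-C9 drop to single bonds. Signs aside, the labelled atoms bear 0.36 e less charge at the transition state than at the reactant end of the path. Take 100 steps computed alike whose labelled atoms bear over 0.10 e less charge, signs aside, at the transition state: acetonitrile in the conductor-like model lowers the barrier in 31 of them, leaves it about the same in 35 and raises it in 34; this step is among the 31 with the lower barrier; in SMD acetonitrile lowers this step's barrier.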